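Start with what sits on the reacting atoms, and claim nothing beyond the drawing. The 4-methoxyphenyl member, as a reaction, is `COc1ccc([C@H:5]([CH:7]=[CH2:8])[S:9][C:4]#[N:2])cc1>>COc1ccc(/[CH:5]=[CH:7]\[CH2:8][N:2]=[C:4]=[S:9])cc1`. C5 carries a vinyl group, with C8 as its methylene end, and the sulfur S9, which is joined to the cyano carbon C4 and through it to N2. In the product N2-C8 has formed and S9-C5 has broken. C5-C7 rises to a double bond, C7-C8 drops to a single bond, N2-C4 drops to a double bond, and C4-S9 rises to a double bond. The reacting atoms form a ring of six atoms at the transition state.

All six members share this skeleton. What differs is the group on C5, directly on the carbon that gives up S9, and in each member the atom attached there is a carbon. Two members attach C5 to a benzene ring: the 4-methoxyphenyl member, and `[CH2:8]=[CH:7][C@H:5]([S:9][C:4]#[N:2])c1ccc(C(=O)OC)cc1`, with an ester group at the para position. In `[CH2:8]=[CH:7][C@@H:5]([S:9][C:4]#[N:2])C(OC)OC` the attached carbon bears two methoxy groups. Three members carry plain alkyl groups: `[CH2:8]=[CH:7][C@@H:5]([S:9][C:4]#[N:2])C1CCCC1`, `[CH2:8]=[CH:7][C@H:5](C)[S:9][C:4]#[N:2]` and `[CH2:8]=[CH:7][C@@H:5]([S:9][C:4]#[N:2])C(C)(C)C`. In the tert-butyl member the carbon attached to C5 bears three methyl groups.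

Does the group on C5 change the barrier at all, and by how much? Any answer needs its terms stated: barriers are counted from the reactant at its lowest located minimum; unless something else is named they are given in electronic energy, in the gas phase, at ωB97M-V/def2-TZVP//B3LYP-D3(BJ)/def2-SVP. In rising order of the barrier in electronic energy above the reactant at its lowest located minimum at ωB97M-V/def2-TZVP//B3LYP-D3(BJ)/def2-SVP in the gas phase: the 4-(methoxycarbonyl)phenyl member, 25.7 kcal/mol, and the 4-methoxyphenyl member, 26.0 kcal/mol, and the dimethoxymethyl member, 26.4 kcal/mol, and the methyl member, 26.5 kcal/mol, and the cyclopentyl member, 26.6 kcal/mol, about the same; the tert-butyl member, 28.7 kcal/mol. The barriers cover a range of 3.0 kcal/mol between the lowest and the highest value of the barrier in electronic energy above the reactant at its lowest located minimum at ωB97M-V/def2-TZVP//B3LYP-D3(BJ)/def2-SVP in the gas phase in the series.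

Can one quantity from the two ends of the reaction be set beside these barriers? The reaction energy is the next thing to check. In rising order of the reaction energy in electronic energy between the separate, relaxed molecules of the two sides at ωB97M-V/def2-TZVP//B3LYP-D3(BJ)/def2-SVP in the gas phase: the 4-(methoxycarbonyl)phenyl member, -6.6 kcal/mol; the 4-methoxyphenyl member, -5.2 kcal/mol; the cyclopentyl member, -3.2 kcal/mol, and the dimethoxymethyl member, -3.2 kcal/mol, and the methyl member, -3.2 kcal/mol, about the same; the tert-butyl member, -1.6 kcal/mol.

The saddle point itself has to be examined as well. The charges are IAO charges and the bond orders are of Wiberg's kind, in the IAO basis, at B3LYP-D3(BJ)/def2-SVP. Where on the path does it stand? In the calculation, the transition state is central in all six members. How far have the two bonds come on average in individual members? On average the two forming and breaking bonds stand at 50% of their change in bond order at the transition state of the tert-butyl member, and on average the two forming and breaking bonds stand at 47% of their change in bond order at the transition state of the 4-(methoxycarbonyl)phenyl member.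

An average says nothing about each bond separately. Which of N2-C8 and S9-C5 stands further along? At the transition state of the tert-butyl member, S9-C5 is further along than N2-C8, and at the transition state of the 4-methoxyphenyl member, N2-C8 is less advanced than S9-C5. What distance separates N2 from C8 at that point? In rising order of the length of N2-C8 at the transition state: the dimethoxymethyl member, 2.16 Å, and the tert-butyl member, 2.16 Å, and the cyclopentyl member, 2.17 Å, and the methyl member, 2.17 Å, about the same; the 4-(methoxycarbonyl)phenyl member, 2.25 Å, and the 4-methoxyphenyl member, 2.26 Å, about the same. How evenly do the two bonds change? In rising order of the synchronicity at the transition state: the 4-methoxyphenyl member, 0.49, and the 4-(methoxycarbonyl)phenyl member, 0.53, about the same; the cyclopentyl member, 0.59, and the tert-butyl member, 0.59, and the methyl member, 0.60, and the dimethoxymethyl member, 0.63, about the same.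

One atom still needs checking: C5, which carries the group that varies. What charge does it hold at the saddle point? In rising order of the charge on C5 at the transition state: the dimethoxymethyl member, -0.08 e; the 4-(methoxycarbonyl)phenyl member, -0.05 e, and the 4-methoxyphenyl member, -0.05 e, and the tert-butyl member, -0.04 e, and the cyclopentyl member, -0.03 e, and the methyl member, -0.03 e, about the same. The sulfur at the other end of the breaking bond needs the same check. The calculation finds S9 with a charge of -0.08 e at the transition state of the 4-methoxyphenyl member, next to S9 with a charge of 0.00 e at the transition state of the dimethoxymethyl member.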